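`Cl[C:4]([CH:5]=[CH2:7])=[CH2:2].C1CC[C:9](=[S:8])CC1`

Chlorine sits on C4 of the diene `[CH2:7]=[CH:5][C:4](=[CH2:2])Cl`, next to the methylene end C2, and the other methylene end, C7, is attached to C5, which bears one hydrogen. In `[S:8]=[C:9]1CCCCC1` the sulfur S8 is double-bonded to C9, a carbon of a six-membered carbocycle, and two ring methylene groups flank C9. The reaction as drawn is `Cl[C:4]([CH:5]=[CH2:7])=[CH2:2].C1CC[C:9](=[S:8])CC1>>Cl[C:4]1=[CH:5][CH2:7][S:8][C:9]2(CCCCC2)[CH2:2]1`. As drawn, from left to right, this step is a hetero-Diels-Alder reaction of a diene with a thiocarbonyl compound. C2-C9 forms between the methylene end beside the chlorine-bearing carbon and the carbon of the thiocarbonyl group. C7-S8 forms between the other methylene end and the sulfur. C9-S8 drops to a single bond, as do C2-C4 and C5-C7, and C4-C5 rises to a double bond. The product has a new six-membered ring of five carbons and one sulfur. Chlorine now stands on an alkene carbon of that ring, and C9 is a spiro centre that bears S8 and C2 and is shared with the carbocycle. Gas phase, electronic energies, barriers from the separated molecules; the geometries come from B3LYP-D3(BJ)/def2-SVP. The barrier of this step: 17.6 kcal/mol at B3LYP/def2-SVP; 6.3 kcal/mol at B3LYP-D3(BJ)/def2-SVP; the move, -11.3 kcal/mol. In its class the 148 steps computed alike have a median move of -12.4 kcal/mol; the middle eight tenths reach from -14.7 kcal/mol to -9.6 kcal/mol: this step lies inside that span. On a next step computed alike the B3LYP/def2-SVP barrier and the class's median together estimate the barrier that B3LYP-D3(BJ)/def2-SVP would give, allowance 2.8 kcal/mol: eight of ten or more of the counted steps lay inside. Left as it stands, this step's 17.6 kcal/mol at B3LYP/def2-SVP lies 11.3 kcal/mol from its barrier at B3LYP-D3(BJ)/def2-SVP; with the median added the sum reads 5.2 kcal/mol and misses by 1.1 kcal/mol: within the allowance. This step is one of the 148 steps counted.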